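Start with the bonds that have to change in `O=[C:6]1[CH:2]=[C:4](Cl)[C@@H:9]1Cl>>O=[C:6]=[CH:2]/[C:4](Cl)=[CH:9]\Cl`: C6-C9 breaks, and it is the one bond lost. C6-C2 rises to a double bond, C4-C9 rises to a double bond, and C2-C4 drops to a single bond. You can read all of that off the drawing. The four-membered ring of C6, C2, C4 and C9 is gone in the product, an open chain, while the oxygen stays on C6 and a chlorine stays on each of C4 and C9.

The step drawn here, read from left to right, is an electrocyclic ring opening of a cyclobutenone to a vinylketene.

So what do you want to know? How high is the saddle point between these two structures, how far does that number differ from one level to another, and what becomes of the reaction energy?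

The saddle point and the minima on both sides were optimised at B3LYP-D3(BJ)/def2-SVP in the gas phase. Every other level you meet today is a single point on those structures. Keep one convention in mind: unless something else is named, an energy here is an electronic energy at B3LYP-D3(BJ)/def2-SVP in the gas phase, and a barrier is counted from the reactant at its lowest located minimum.

How high, then? In the calculation the opening faces a 29.1 kcal/mol barrier in electronic energy above the reactant at its lowest located minimum at B3LYP-D3(BJ)/def2-SVP in the gas phase. And the two sides? Between them you find a reaction energy of -5.8 kcal/mol in electronic energy between the separate, relaxed molecules of the two sides at B3LYP-D3(BJ)/def2-SVP in the gas phase.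

Now take B3LYP/def2-SVP. What barrier do you get here? The answer is a 29.6 kcal/mol barrier in electronic energy above the reactant at its lowest located minimum at B3LYP/def2-SVP//B3LYP-D3(BJ)/def2-SVP in the gas phase. Set against B3LYP-D3(BJ)/def2-SVP, B3LYP/def2-SVP//B3LYP-D3(BJ)/def2-SVP moves the barrier, counted from the reactant at its lowest located minimum, by 0.5 kcal/mol, which counts as about the same, both in electronic energy in the gas phase. For the two sides, you read a reaction energy of -5.6 kcal/mol in electronic energy between the separate, relaxed molecules of the two sides at B3LYP/def2-SVP//B3LYP-D3(BJ)/def2-SVP in the gas phase.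

Next comes a new name, ωB97X-D/def2-SVP, with the basis set of the levels so far. The calculation now has a 34.5 kcal/mol barrier in electronic energy above the reactant at its lowest located minimum at ωB97X-D/def2-SVP//B3LYP-D3(BJ)/def2-SVP in the gas phase. Set against B3LYP-D3(BJ)/def2-SVP, ωB97X-D/def2-SVP//B3LYP-D3(BJ)/def2-SVP raises the barrier, counted from the reactant at its lowest located minimum, by 5.3 kcal/mol, both in electronic energy in the gas phase. The two sides stand at a reaction energy of -1.3 kcal/mol in electronic energy between the separate, relaxed molecules of the two sides at ωB97X-D/def2-SVP//B3LYP-D3(BJ)/def2-SVP in the gas phase.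

Keep that name and change the basis set: what does ωB97X-D/6-311+G(d,p) give? You get a 33.6 kcal/mol barrier in electronic energy above the reactant at its lowest located minimum at ωB97X-D/6-311+G(d,p)//B3LYP-D3(BJ)/def2-SVP in the gas phase. Set against B3LYP-D3(BJ)/def2-SVP, ωB97X-D/6-311+G(d,p)//B3LYP-D3(BJ)/def2-SVP raises the barrier, counted from the reactant at its lowest located minimum, by 4.5 kcal/mol, both in electronic energy in the gas phase. Its figure for the two sides is a reaction energy of -0.7 kcal/mol in electronic energy between the separate, relaxed molecules of the two sides at ωB97X-D/6-311+G(d,p)//B3LYP-D3(BJ)/def2-SVP in the gas phase.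

Two levels remain, and they share a basis set. Take M06-2X/def2-TZVP now. Here the step has a 31.9 kcal/mol barrier in electronic energy above the reactant at its lowest located minimum at M06-2X/def2-TZVP//B3LYP-D3(BJ)/def2-SVP in the gas phase. Set against B3LYP-D3(BJ)/def2-SVP, M06-2X/def2-TZVP//B3LYP-D3(BJ)/def2-SVP raises the barrier, counted from the reactant at its lowest located minimum, by 2.8 kcal/mol, both in electronic energy in the gas phase. On the two sides you have a reaction energy of -5.1 kcal/mol in electronic energy between the separate, relaxed molecules of the two sides at M06-2X/def2-TZVP//B3LYP-D3(BJ)/def2-SVP in the gas phase.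

And the last one, ωB97M-V/def2-TZVP? It gives a 32.5 kcal/mol barrier in electronic energy above the reactant at its lowest located minimum at ωB97M-V/def2-TZVP//B3LYP-D3(BJ)/def2-SVP in the gas phase. Set against B3LYP-D3(BJ)/def2-SVP, ωB97M-V/def2-TZVP//B3LYP-D3(BJ)/def2-SVP raises the barrier, counted from the reactant at its lowest located minimum, by 3.4 kcal/mol, both in electronic energy in the gas phase. For the two sides, finally, you read a reaction energy of -2.7 kcal/mol in electronic energy between the separate, relaxed molecules of the two sides at ωB97M-V/def2-TZVP//B3LYP-D3(BJ)/def2-SVP in the gas phase.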